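As drawn in the step `N[CH:7]1[NH:3][C:1](=O)[CH2:5]1>>N[CH:7]=[CH2:5].O=[C:1]=[NH:3]`, C7 carries an amino group and one hydrogen, C1 a carbonyl oxygen, N3 one hydrogen and C5 two hydrogens. Steps of two public data sets, computed anew, with the same pattern of forming, breaking and order-changing bonds between the same elements make up its class. The reactant `N[CH:7]1[CH2:5][C:1](=O)[NH:3]1` is a lactam: C7, N3, C1 and C5 close a ring of four atoms, and the ring holds no substituent beyond those groups. The amide unit lies between N3 and the carbonyl carbon C1. C7 stands on the other side of N3 and is bonded to two nitrogen atoms, one inside the ring and one outside it. C5 is the methylene carbon between C7 and C1, bonded to both ring carbons and to nothing else but its two hydrogens.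

Two ring bonds break in this step: C5-C1 and C7-N3, which share no atom. The other two ring bonds remain, and each of them gains an order: C7-C5 rises to a double bond, and N3-C1 rises to a double bond. No atom acquires a new bonding partner, and no hydrogen changes its atom. The ring is gone, and two molecules stand in its place. One is the enamine `[CH2:5]=[CH:7]N`, whose C7 now bears the amino group, one hydrogen and the double bond to C5. The other is isocyanic acid `[NH:3]=[C:1]=O`, whose C1 now bears two double bonds, one to oxygen and one to N3, while N3 bears its single hydrogen.

On geometries from B3LYP-D3(BJ)/def2-SVP throughout: electronic energies in the gas phase, with barriers from the minimum at the reactant end of the path. 30.7 kcal/mol at B3LYP/def2-SVP, 30.4 kcal/mol at B3LYP-D3(BJ)/def2-SVP: this step's barrier moves by -0.3 kcal/mol between the two. Eight of ten of the 85 steps of its class computed alike show a move between -0.8 kcal/mol and +0.1 kcal/mol, with a median of -0.5 kcal/mol: this step lies inside that span. The class's median move, -0.5 kcal/mol, is small: what counts on a next step of this class computed alike is the allowance: the barrier at B3LYP/def2-SVP with the median added came within 0.6 kcal/mol of the barrier at B3LYP-D3(BJ)/def2-SVP in eight of ten or more of these steps. For this step the sum is 30.2 kcal/mol and the barrier at B3LYP-D3(BJ)/def2-SVP 30.4 kcal/mol: 0.2 kcal/mol apart, within the allowance; with nothing added the two barriers lie 0.3 kcal/mol apart; this step is one of the 85 steps counted.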